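Let's start with what the board shows. Both reactions use the same diene, `[CH2:3]=[CH:8][C:7](=[CH2:5])OC`, with a methoxy group on C7, and the two partners are `[CH2:2]=[CH:1][N+](=O)[O-]` and `[CH2:2]=[CH:1]C(=O)N(C)C`. The one change is the group on C1: a nitro group in one member, a dimethylcarbamoyl group in the other. C1 gains a bond to C3 in this step, so the varied group stands directly on a reacting atom. Its neighbour C2 carries only hydrogens and bonds to C5. Two bonds form, C3-C1 and C5-C2. C1-C2, C3-C8 and C7-C5 drop to single bonds, and C8-C7 rises to a double bond. At the transition state the reacting atoms form a ring of six atoms, endo in both members.

What would we expect from these structures alone? The forecaster reasoned that the methoxy group would push electron density onto C5. It expected the barrier to depend on how far the group on C1 lowered the empty orbital of the alkene. The forecaster thought the nitrogen lone pair of the dimethylcarbamoyl group would damp that group's pull on the alkene. It reasoned that the nitro group would drain C1-C2 heavily and concentrate the acceptor orbital on C2, where C5 would meet it. The forecaster concluded that the nitro member would have the lower barrier, and it guessed a size for the gap.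

Before any energy, a convention: what follows is electronic energy at ωB97M-V/def2-TZVP on geometries from B3LYP-D3(BJ)/def2-SVP in the gas phase wherever nothing else is named, with each barrier counted from the separated molecules. The blind forecast that the nitro member would have the lower barrier holds: the barrier in electronic energy above the separated molecules at ωB97M-V/def2-TZVP//B3LYP-D3(BJ)/def2-SVP in the gas phase for the dimethylcarbamoyl member, 16.2 kcal/mol, is higher than that for the nitro member, 13.3 kcal/mol. As for the size of the gap, the blind forecast of 7.0 kcal/mol for the gap by which the nitro member would lie below the other, both barriers taken in electronic energy above the separated molecules at ωB97M-V/def2-TZVP//B3LYP-D3(BJ)/def2-SVP in the gas phase, came out 4.1 kcal/mol too large. In the calculation, the barrier in electronic energy above the separated molecules at ωB97M-V/def2-TZVP//B3LYP-D3(BJ)/def2-SVP in the gas phase of the nitro member lies 2.9 kcal/mol below that of the dimethylcarbamoyl member.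

Now we look inside each transition state, beginning at the atom that carries the group. The charges are IAO charges and the bond orders are of Wiberg's kind, in the IAO basis, at B3LYP-D3(BJ)/def2-SVP. The forming bond at that atom is C3-C1, and its partner is C5-C2. On average the two forming bonds stand at 28% of their change in bond order at the transition state of the nitro member, and C5-C2 is further along than C3-C1 at the transition state of the nitro member. On average the two forming bonds stand at 33% of their change in bond order at the transition state of the dimethylcarbamoyl member, and C5-C2 is further along than C3-C1 at the transition state of the dimethylcarbamoyl member. On the path as a whole, the transition state is early in both members.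

How evenly do the two bonds change? The synchronicity at the transition state of the nitro member, 0.46, is smaller than that at the transition state of the dimethylcarbamoyl member, 0.59. What about the atom that carries the group? The charge on C1 at the transition state of the nitro member, -0.16 e, is more positive than that at the transition state of the dimethylcarbamoyl member, -0.24 e. For the remaining carbons of the forming bonds, the two members are about the same in the charge on C3, the charge on C5 and the charge on C2, all at the transition state.

Where does the step end? The reaction energy in electronic energy between the separate, relaxed molecules of the two sides at ωB97M-V/def2-TZVP//B3LYP-D3(BJ)/def2-SVP in the gas phase for the nitro member, -51.2 kcal/mol, is lower than that for the dimethylcarbamoyl member, -47.8 kcal/mol. Beside all this stands a second pair of barriers: the barrier in electronic energy above the separated molecules at B3LYP-D3(BJ)/def2-SVP in the gas phase for the nitro member, 4.7 kcal/mol, is lower than that for the dimethylcarbamoyl member, 7.9 kcal/mol.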